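The ethoxy member: `CCO/[C:3]([C:1](CC)=[O:6])=[C:4](\C)[O:5][C:7](C)=O>>CCO/[C:3](=[C:1](\CC)[O:6][C:7](C)=O)[C:4](C)=[O:5]`. The bromo member: `CC[C:1](=[O:6])/[C:3](Br)=[C:4](/C)[O:5][C:7](C)=O>>CC/[C:1]([O:6][C:7](C)=O)=[C:3](\Br)[C:4](C)=[O:5]`. The two reactions drawn here belong to one class: read from left to right, each is a 1,5-shift of an acyl group between the two oxygens of an enol ester of a 1,3-dicarbonyl compound.

One group is changed between the two structures: C3 of the ethoxy member carries an ethoxy group, and C3 of the bromo member carries a bromine atom. The rest of the two molecules is the same. C1 is a ketone carbon, double-bonded to O6 and bearing an ethyl group. C3 is double-bonded to C4, and C4 bears a methyl group and O5. O5 carries an acetyl group through its carbonyl carbon, C7.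

In both reactions the acetyl group passes from O5 to O6: the O6-C7 bond forms and the O5-C7 bond breaks. The drawn double bonds change places too: C1-C3 rises to a double bond, C3-C4 drops to a single bond, C4-O5 rises to a double bond and O6-C1 drops to a single bond.

The changed group stands on C3, the middle atom of the chain O6, C1, C3, C4, O5. C3 keeps its three neighbours, and it lies two bonds from each of the two oxygens. Each product is an enol acetate on the O6 side, with the ethyl group on C1, and a methyl ketone on the O5 side, with the ethoxy group or the bromine atom still on C3.

The geometries come from the gas phase for both media; every barrier below is an electronic energy at B3LYP-D3(BJ)/def2-SVP; the two barriers have the same kind of zero: the reactant at its lowest located minimum; two barriers that lie 1.0 kcal/mol or less apart count as too close to call. The ethoxy member's barrier stands at 14.0 kcal/mol and the bromo member's at 12.5 kcal/mol in the gas phase; the bromo member's is the lower by 1.5 kcal/mol. In a conductor-like polarizable continuum model of acetonitrile one finds a barrier of 14.4 kcal/mol for the ethoxy member and of 12.8 kcal/mol for the bromo member; the bromo member's is the lower by 1.6 kcal/mol. Going from the gas phase to the conductor-like model of acetonitrile, the barrier of the ethoxy member moves by +0.4 kcal/mol, that of the bromo member by +0.3 kcal/mol; with its sign, as the bromo member's barrier less the ethoxy member's, the gap reads -1.5 kcal/mol and then -1.6 kcal/mol: a move of 0.1 kcal/mol. Taking the counted pairs of the class together, 311 pairs of 235 reactions, the sizes of the moves have these medians: 0.5 kcal/mol for a barrier, 0.3 kcal/mol for a gap; for eight of ten gaps the move is 0.8 kcal/mol or less; 175 of the pairs have a gap that is called in the gas phase: in the conductor-like model of acetonitrile the order is kept in 149 of these, turned round in none and too close to call in 26; this pair is among those counted. If a further pair of this class is in question, take the gap in the gas phase as the estimate of the gap in the conductor-like model of acetonitrile, usually to within 0.8 kcal/mol; a single barrier moves further, though by less than twice as much: 0.5 kcal/mol in the median against 0.3 kcal/mol; none of these numbers says how accurate the continuum model is. Worked on this pair: a move of 0.1 kcal/mol, within the allowance of 0.8 kcal/mol; the bromo member has the lower barrier in the gas phase and in the conductor-like model of acetonitrile alike: the order holds.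

How often such an estimate holds was counted on some computed cases of the class; for further cases it may hold less often.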